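`[Rh+2:6]<-1<-2<-3<-4(<-[n:3]5n(C)c(=O)c(NCC)c(c5-c5[cH:5]cccc5)-c5ccn(n5)C)([O:1]C(C)=[O:2])<-[cH]5[cH]4[cH]1[cH]2[cH-]53`

The organic partner is a heterocycle with a pair of adjacent nitrogens, held on rhodium through N3. Its other nitrogen carries a methyl group, and round the ring follow a carbonyl, an ethylamino group, a methylpyrazolyl group and, on the carbon beside N3, a phenyl ring whose ortho carbon C5 bears H5. Here is the step:

`[Rh+2:6]<-1<-2<-3<-4(<-[n:3]5n(C)c(=O)c(NCC)c(c5-c5[cH:5]cccc5)-c5ccn(n5)C)([O:1]C(C)=[O:2])<-[cH]5[cH]4[cH]1[cH]2[cH-]53>>[Rh+2:6]<-1<-2<-3<-4<-5(<-[cH]6[cH]1[cH]4[cH-]2[cH]63)([c:5]1ccccc1-c1c(-c2nn(C)cc2)c(NCC)c(=O)n(C)[n:3]15)<-[O:1]=C([OH:2])C`

What sits on the metal? At the start Rh6 holds cyclopentadienyl and acetate. At the start C5 is within reach of Rh6, a contact that is not drawn. You can already trace the ring this step closes: Rh6, N3, the carbon beside it, the phenyl carbon attached to that, and C5. What happens next? What happens here is a metalation of an aromatic carbon by rhodium, with the proton passed to a bound carboxylate. In the drawing Rh6-C5 and H5-O2 form while C5-H5 breaks. The complex is a singly charged cation, treated without a counterion. The energies and structures come from a neural network potential named OrbMol v2. Take a moment with the drawing before the results arrive. A forecaster was given that drawing, the kind of step and a note on the starting form, and no number.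

The forecaster took the metal for a cationic rhodium centre under an unsubstituted ring, electrophilic and little hindered, and reasoned that N3 already held it while C5 already touched it, leaving the aryl group little reorganisation to do. Closing the bond from rhodium to C5 promised a favourable metallacycle, and the forecaster judged that most of the entropic and geometric cost had been paid at this pre-organised start. O2 looked free and well placed to reach H5, so a concerted, acetate-assisted step with a low barrier seemed likely, with no chelate to open. The substituents on the heterocycle, the methylpyrazolyl group among them, might twist the aryl slightly, the forecaster thought, but they sat away from the reacting face of the metal. The saddle point was pictured as fairly balanced, with the rhodium-carbon contact nearly formed, C5-H5 substantially stretched and the proton about midway towards O2. After the step the forecaster saw a strong aryl-rhodium bond with acetic acid held through O1, and although losing an anionic oxygen donor in a cation cost energy, the new carbon-metal and oxygen-hydrogen bonds were judged to pay for it, leaving the step mildly downhill.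

Now follow the calculation, starting with the geometry. How far does the new contact travel? Before the step Rh6-C5 is 2.52 Å, at the saddle point 2.19 Å, after the step 2.01 Å. The guess of 2.18 Å for Rh6-C5 in the transition structure turned out 0.01 Å too short. And the bond that breaks? Before the step C5-H5 is 1.09 Å, at the transition state 1.31 Å. The guess for C5-H5 at the saddle point, 1.33 Å, was 0.02 Å too long. Where does the proton land? H5-O2 is 1.34 Å at the saddle and 0.98 Å after the step. At the saddle point the angle C5-H5-O2 comes to 168°. What happens to the oxygen on the metal? Rh6-O1 moves from 2.03 Å before the step to 2.07 Å at the saddle and to 2.15 Å after the step. And the ring that closes? The angle N3-Rh6-C5 is 77° in the transition structure and 78° after the step.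

Turn now to the energies. OrbMol v2 approximates ωB97M-V/def2-TZVPD, and a small network taught at this level on similar steps corrected its electronic energies. Zero-point energy is missing from the electronic energies, while a hydrogen moves in this step. Counting starts at the starting form, with gas-phase electronic energy. The step takes a climb of 8.3 kcal/mol to the saddle point. One initial conformer stands behind the barrier. The barrier counts from the form with one free carboxylate arm, not from the chelate. For the barrier the guess stood at 10.0 kcal/mol, 1.7 kcal/mol too high. And the overall balance? The step ends 9.3 kcal/mol below its start. The end form faces a return barrier of 17.6 kcal/mol. The guess for end minus start, -4.0 kcal/mol, ended up 5.3 kcal/mol too high.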